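Question: how high is the barrier of the step `C[C:3]1(C)[CH:1]=[CH:9][C:7](c2c(F)c(F)c(F)c(F)c2F)=[CH:6][S:5]1>>C[C:3](C)=[CH:1]/[CH:9]=[C:7](/c1c(F)c(F)c(F)c(F)c1F)[CH:6]=[S:5]`, and how far does that number differ from level to level?

The answer begins with the bonds. S5-C3 breaks, and no bond is drawn as forming. S5-C6 rises to a double bond, C3-C1 rises to a double bond and C9-C7 rises to a double bond. C1-C9 drops to a single bond and C7-C6 drops to a single bond. The drawn ring has six atoms: S5, C3, C1, C9, C7 and C6. C3 carries two methyl groups and C7 carries the pentafluorophenyl group, and these groups stay on their atoms in the open chain. With S5-C3 broken, the ring is open, and S5 ends as the sulfur of a thiocarbonyl group on C6.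

The step drawn here, read from left to right, is a six-electron ring opening of a 2H-thiopyran, in which the bond from sulfur to the saturated ring carbon breaks, to an open-chain thiocarbonyl compound with a cis middle double bond.

The saddle point and the minima on both sides were optimised at B3LYP-D3(BJ)/def2-SVP in the gas phase. On those structures, B3LYP/def2-SVP and ωB97X-D/def2-SVP enter as single points. What does going to each of these two levels do to the barrier, and how high is the barrier at each level?

For the energies of this answer, what follows is electronic energy at B3LYP-D3(BJ)/def2-SVP in the gas phase wherever nothing else is named, with each barrier counted from the reactant at its lowest located minimum. The shifts come ahead of the barriers themselves. Going from B3LYP-D3(BJ)/def2-SVP to B3LYP/def2-SVP//B3LYP-D3(BJ)/def2-SVP, in electronic energy in the gas phase, moves the barrier, counted from the reactant at its lowest located minimum, by 0.1 kcal/mol, which counts as about the same. For the remaining single-point level, going from B3LYP-D3(BJ)/def2-SVP to ωB97X-D/def2-SVP//B3LYP-D3(BJ)/def2-SVP, in electronic energy in the gas phase, raises the barrier, counted from the reactant at its lowest located minimum, by 5.4 kcal/mol. As for the barriers themselves, keeping the structures of the saddle point and of the minima on both sides as B3LYP-D3(BJ)/def2-SVP gave them, the barrier in electronic energy above the reactant at its lowest located minimum in the gas phase is 24.1 kcal/mol at B3LYP-D3(BJ)/def2-SVP, 24.0 kcal/mol at B3LYP/def2-SVP and 29.5 kcal/mol at ωB97X-D/def2-SVP.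

How do the two ends of the step stand to each other in energy? Set against the ring, the open-chain compound comes with a 12.4 kcal/mol reaction energy in electronic energy between the separate, relaxed molecules of the two sides at B3LYP-D3(BJ)/def2-SVP in the gas phase. Next stands a 9.0 kcal/mol reaction energy in electronic energy between the separate, relaxed molecules of the two sides at B3LYP/def2-SVP//B3LYP-D3(BJ)/def2-SVP in the gas phase. The answer closes with a 16.3 kcal/mol reaction energy in electronic energy between the separate, relaxed molecules of the two sides at ωB97X-D/def2-SVP//B3LYP-D3(BJ)/def2-SVP in the gas phase.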